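Start from the two rings as drawn. The methyl member is `C[c:6]1[n:8][cH:9][cH:5][o:2]1`, the amino member `N[c:6]1[n:8][cH:9][cH:5][o:2]1`. Each is a five-membered ring in which C6 lies between O2 and N8, and C6 carries the one group that is changed. In both, the reaction is `C[c:6]1[n:8][cH:9][cH:5][o:2]1>>C[C:6]#[N:8].[CH2:9]=[C:5]=[O:2]` or its amino counterpart `N[c:6]1[n:8][cH:9][cH:5][o:2]1>>[CH2:9]=[C:5]=[O:2].N[C:6]#[N:8]`.

Where does the changed group sit relative to the reacting atoms? It stands directly on C6. C6-O2 breaks, and C6 is also bonded to N8, the atom from which N8-C9 breaks. On the other side of the ring, C5-H5 breaks and C9-H5 forms, and these atoms are further from the group.

How high is the barrier in each member? For what comes next, energies are given in electronic energy at ωB97M-V/def2-TZVP//B3LYP-D3(BJ)/def2-SVP in the gas phase, unless something else is named, and a barrier is counted from the minimum at the reactant end of the path. According to the calculation, from the methyl member to the amino member the barrier in electronic energy above the minimum at the reactant end of the path at ωB97M-V/def2-TZVP//B3LYP-D3(BJ)/def2-SVP in the gas phase goes up by 4.6 kcal/mol, from 88.6 kcal/mol to 93.2 kcal/mol.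

Where does the step end? In the computed energies, the reaction energy in electronic energy between the minima at the two ends of the path at ωB97M-V/def2-TZVP//B3LYP-D3(BJ)/def2-SVP in the gas phase for the amino member, 28.5 kcal/mol, is higher than that for the methyl member, 22.7 kcal/mol. As for the place of the saddle point on the path, the transition state is late in both members.

How far have the bonds at C6 and N8 come? A word on terms: by bond order is meant the Wiberg bond order in the IAO basis, by charge the IAO charge, at B3LYP-D3(BJ)/def2-SVP. The group stands on C6. The bond to ask about is C6-O2. In the optimised structure, C6-O2 is further along than N8-C9 at the transition state of the methyl member, and at the transition state of the methyl member, C5-H5 is less advanced than C6-O2. For the other ring bond, at the transition state of the methyl member, C9-H5 is less advanced than N8-C9.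

What of the amino member? There C6-O2 is further along than C5-H5 at the transition state of the amino member, and N8-C9 is further along than C9-H5 at the transition state of the amino member.

Which quantities at the saddle point stay alike across the pair? Side by side, the two members are about the same in the share of its change in bond order that C9-H5 has made, the share of its change in bond order that C5-H5 has made, the share of its change in bond order that C6-O2 has made, the share of its change in bond order that N8-C9 has made, the charge on H5, the charge on C5, the charge on O2 and the charge on C9, all at the transition state.

What remains are two of the atoms closest to the changed group. On the carbon that bears it, the charge on C6 at the transition state of the amino member, 0.26 e, is more positive than that at the transition state of the methyl member, 0.20 e. On its ring neighbour, the charge on N8 at the transition state of the amino member, -0.28 e, is more negative than that at the transition state of the methyl member, -0.21 e.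

Which charge on N8 goes with which barrier?

In this pair the lower barrier in electronic energy above the minimum at the reactant end of the path at ωB97M-V/def2-TZVP//B3LYP-D3(BJ)/def2-SVP in the gas phase goes with the less negative charge on N8 at the transition state.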